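Bonds to make and break, read off the drawing: `CCC/[C:4](C)=[S+:7]/[O-:5].COC(=O)[CH:9]=[CH2:8]>>CCC[C@:4]1(C)[S:7][O:5][C@H:9](C(=O)OC)[CH2:8]1`. As drawn, from left to right, this step is a 1,3-dipolar cycloaddition of a sulfine (a thiocarbonyl oxide) to an alkene. This sulfine has two forms, and this step starts from the one with the larger group on carbon across from the oxygen; its barrier and reaction energy count from that form alone. Two bonds form, C4-C8 and O5-C9, and no bond breaks outright. C4-S7 drops to a single bond, and C8-C9 drops to a single bond. The sulfine is `CCC/[C:4](C)=[S+:7]/[O-:5]`: C4 carries a methyl group and a propyl group and is double-bonded to S7, S7 carries a formal positive charge, and O5, singly bonded to S7, carries a formal negative charge. The alkene is `COC(=O)[CH:9]=[CH2:8]`, methyl acrylate: C8 is the methylene end, and C9 carries one hydrogen and the methyl ester group. The product is `CCC[C@:4]1(C)[S:7][O:5][C@H:9](C(=O)OC)[CH2:8]1`, a five-membered ring running C4, S7, O5, C9, C8 and back to C4, with no formal charges left. S7 has two neighbours in it, C4 and O5. C4 now holds methyl, propyl, S7 and C8; C9 holds hydrogen, the ester group, O5 and C8. Both carbons are stereocentres as drawn. A barrier is counted from the separated molecules; one level serves throughout, B3LYP-D3(BJ)/def2-SVP, and the energies are electronic; the structures are the gas-phase ones throughout, and a solvent model is laid on them in single-point calculations. This step has a barrier of 8.0 kcal/mol in the gas phase and one of 9.1 kcal/mol in a conductor-like polarizable continuum model of toluene, a shift of +1.1 kcal/mol with the change of medium. With 492 steps of this class counted, the shifts centre on a median of +1.3 kcal/mol, with eight of ten inside +0.7 kcal/mol to +1.9 kcal/mol; this step is one of the counted; it lies within that span. Turning to a further step of this class, the barrier in the gas phase plus 1.3 kcal/mol serves as the estimate of the one in the conductor-like model of toluene; the margin that goes with the estimate is 0.6 kcal/mol (so far does the span reach from its median); such a margin leaves the continuum model's own error aside. On the present step 8.0 kcal/mol plus 1.3 kcal/mol comes out at 9.3 kcal/mol; the calculation in the conductor-like model of toluene gives 9.1 kcal/mol, so that 0.2 kcal/mol lies between the two, inside the margin; with nothing added the gap would be 1.1 kcal/mol. The def2-SVP basis is too small for the bonds of oxidised sulfur. B3LYP-D3(BJ)/def2-SVP puts this step's gas-phase barrier too low: on the same geometries ωB97M-V/def2-TZVP gives 19.1 kcal/mol.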